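The question is how high the barrier of the step `Cn1cc(-c2ccc(F)cc2)c(C#N)c1[S@@:4]([CH2:9][CH:5]=[CH2:6])=[O:1]>>Cn1c(c(c(-c2ccc(cc2)F)c1)C#N)[S:4][O:1][CH2:6][CH:5]=[CH2:9]` is, and how long the two changing bonds are at the transition state.

The forecaster thought that the allyl bond to sulfur was weak and that the oxygen was nucleophilic and well placed. The forecaster reasoned that both features should ease the shift of the allyl group. The forecaster argued that the sulfur would gain electron density on reduction. It expected the cyano group to stabilise that sulfur and so to lower the barrier a little. Against that, the reactant should benefit from push-pull donation from the ring nitrogen, and the cyano group should add a small dipole interaction with the sulfinyl oxygen. The forecaster judged that these effects would roughly cancel and leave a small net lowering. It expected the carbon-sulfur bond to be clearly stretched at the saddle point. The forecaster reasoned that the large radius of sulfur would give the breaking bond C9-S4 the longer value. The forming bond C6-O1 should lie short of a van der Waals contact and should stay far from its final length.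

The ring of the reactant has five atoms: the nitrogen with its methyl group, a carbon with hydrogen, the carbon with the fluorophenyl group, the carbon with the cyano group, and the carbon that bears sulfur. In the reactant S4 carries O1, that ring and the allyl group, with C9 bonded to sulfur, C5 in the middle and C6 as the terminal alkene carbon. In the product S4 is bonded to O1, and O1 is bonded to C6. C9-S4 breaks and C6-O1 forms, while S4-O1 and C6-C5 each drop to a single bond and C5-C9 becomes double.

Read left to right, the step is a [2,3]-sigmatropic shift of an allyl sulfoxide.

The source of the geometries and energies is a neural network potential named OrbMol v2.

Gas-phase electronic energy is meant, measured from the minimum on the reactant side, except where stated.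

The calculation arrives at a 20.5 kcal/mol barrier. The blind guess of 21.0 kcal/mol for the barrier came out 0.5 kcal/mol too high. Beside this barrier stands a reaction energy of -6.6 kcal/mol, from one end of the path to the other. The path started from one initial conformer.

Now the bonds. Bond orders are Wiberg values, from GFN2-xTB. Around O1 and C5, the optimised structure has an S4-O1 bond order of 1.63 at the saddle, a C5-C9 bond order of 1.48 and a C6-C5 bond order of 1.46. The two bonds drawn as forming and breaking carry a C6-O1 bond order of 0.32 and a C9-S4 bond order of 0.37.

Lengths come next. The new bond shows C6-O1 of length 1.43 Å at the end of the path and a C6-O1 distance of 2.03 Å at the transition state. The guess of 2.10 Å for C6-O1 ended up 0.07 Å too long. The carbon-sulfur bond shows C9-S4 of length 1.84 Å at the reactant end of the path and a C9-S4 distance of 2.38 Å at the transition state. The guess of 2.36 Å for C9-S4 lay 0.02 Å too short. The potential approximates ωB97M-V with def2-TZVPD. A fit to DFT on related steps lowered the energy of the saddle point by three tenths of a kcal/mol. The gas-phase reaction energy does not settle the direction: in solution an allylic sulfoxide is usually more stable than its sulfenate, though less so with an electron-poor ring on sulfur.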